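Bonds to make, bonds to break, each by its atom labels: that is how I read `COc1cccc([C:5](=[CH2:6])[N-:8][N+:2]#[C:4]C)c1>>COc1cccc([C:5]2=[N:8][N:2]=[C:4](C)[CH2:6]2)c1`. The step drawn here, read from left to right, is a 1,5-electrocyclisation of an N-vinyl nitrile imine. C4-C6 is the one new bond, and no pair of bonded atoms comes apart. On the left stands an open chain of five atoms: a methylene end, C6, double-bonded to C5, then N8 with a formal negative charge, N2 with a formal positive charge, and C4, tied to N2 by a triple bond. C4 and C6 are the two ends of that chain. C4 carries a methyl group. C5 carries a phenyl ring with a methoxy group meta to the point of attachment. On the right stands a five-membered ring made of C5, N8, N2, C4 and C6, and it carries no formal charges. C5-C6 drops to a single bond, and N8-C5 rises to a double bond. C4-N2 goes from a triple bond to a double bond. C6 ends as a ring methylene bonded to both C4 and C5, the one ring atom with no double bond. The comparison is of electronic energies in the gas phase; by reaction energy is meant the difference between the reactant and the product, each at its lowest located minimum; only the level of the energy changes: the geometries are those of B3LYP-D3(BJ)/def2-SVP. From M06-2X/def2-TZVP to ωB97M-V/def2-TZVP this step's reaction energy goes from -47.5 kcal/mol to -52.9 kcal/mol: a shift of -5.4 kcal/mol. Over 133 counted steps of this class, the shift has its median at -5.8 kcal/mol; -6.5 kcal/mol to -5.1 kcal/mol holds eight of ten; this step, one of those counted, lies inside that span. For a further step of this class, the estimate of the reaction energy at ωB97M-V/def2-TZVP is the value at M06-2X/def2-TZVP less 5.8 kcal/mol, usually to within 0.7 kcal/mol, that span's farthest reach from its median; the margin is on the shift between the two levels alone, not on how accurate either level is. This step by the rule: -47.5 kcal/mol less 5.8 kcal/mol comes to -53.3 kcal/mol, where ωB97M-V/def2-TZVP gives -52.9 kcal/mol, a gap of 0.4 kcal/mol, inside the margin.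

How often such an estimate holds was counted on some computed cases of the class; for further cases it may hold less often.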